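`CO[C:6](=[CH2:8])[O:2][CH2:9]/[CH:4]=[CH:7]/OC(F)(F)F`

A: Two bonds to name at the start: C8-C7 forms and O2-C9 breaks. The starting material is `CO[C:6](=[CH2:8])[O:2][CH2:9]/[CH:4]=[CH:7]/OC(F)(F)F`. C8 is the methylene end of the double bond at C6, and C6 carries O2 and a methoxy group. O2 is tied to C9, C9 to C4, and C4 is double-bonded to C7, which bears the trifluoromethoxy group.

B: And the bonds in between?

A: As drawn, C6-O2 rises to a double bond and C9-C4 rises to a double bond. C8-C6 drops to a single bond and C4-C7 drops to a single bond. That leaves `CO[C:6]([CH2:8][C@H:7](OC(F)(F)F)[CH:4]=[CH2:9])=[O:2]`, a methyl ester with a vinyl group on C7.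

B: What shape does the saddle point take?

A: The reacting atoms C8, C6, O2, C9, C4 and C7 form a ring of six atoms there, a chair.

B: Where do the structures come from, and how are the energies counted?

A: On conventions, the level is B3LYP-D3(BJ)/def2-SVP in the gas phase and the energies are given in electronic energy, unless something else is named; a barrier is counted from the reactant at its lowest located minimum. The saddle point and the minima on both sides were optimised there; each further level is a single point on those structures.

B: Then what does each further level do to the barrier? Start with the other two basis sets under the same functional name.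

A: Taking the Pople-type basis, set against B3LYP-D3(BJ)/def2-SVP, B3LYP-D3(BJ)/6-31G(d)//B3LYP-D3(BJ)/def2-SVP lowers the barrier, counted from the reactant at its lowest located minimum, by 2.3 kcal/mol, both in electronic energy in the gas phase.

B: And the triple-zeta set?

A: There, set against B3LYP-D3(BJ)/def2-SVP, B3LYP-D3(BJ)/def2-TZVP//B3LYP-D3(BJ)/def2-SVP lowers the barrier, counted from the reactant at its lowest located minimum, by 1.3 kcal/mol, both in electronic energy in the gas phase.

B: Now the two remaining levels.

A: For one of them, set against B3LYP-D3(BJ)/def2-SVP, M06-2X/6-311+G(d,p)//B3LYP-D3(BJ)/def2-SVP raises the barrier, counted from the reactant at its lowest located minimum, by 4.9 kcal/mol, both in electronic energy in the gas phase. For the other, set against B3LYP-D3(BJ)/def2-SVP, ωB97X-D/def2-TZVP//B3LYP-D3(BJ)/def2-SVP raises the barrier, counted from the reactant at its lowest located minimum, by 5.1 kcal/mol, both in electronic energy in the gas phase.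

B: How high is the barrier itself at each level, in that order?

A: In the calculation, the barrier in electronic energy above the reactant at its lowest located minimum in the gas phase, always with the saddle point and the minima on both sides as optimised at B3LYP-D3(BJ)/def2-SVP, comes to 20.9 kcal/mol at B3LYP-D3(BJ)/def2-SVP, 18.5 kcal/mol at B3LYP-D3(BJ)/6-31G(d), 19.5 kcal/mol at B3LYP-D3(BJ)/def2-TZVP, 25.8 kcal/mol at M06-2X/6-311+G(d,p) and 25.9 kcal/mol at ωB97X-D/def2-TZVP.

B: What about the energy of the reaction, beginning at the level of the optimisation?

A: The computed structures yield a reaction energy in electronic energy between the separate, relaxed molecules of the two sides at B3LYP-D3(BJ)/def2-SVP in the gas phase that comes to -34.8 kcal/mol.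

B: The other two basis sets?

A: The single points deliver a reaction energy in electronic energy between the separate, relaxed molecules of the two sides at B3LYP-D3(BJ)/6-31G(d)//B3LYP-D3(BJ)/def2-SVP in the gas phase that comes to -36.1 kcal/mol. Next stands a reaction energy in electronic energy between the separate, relaxed molecules of the two sides at B3LYP-D3(BJ)/def2-TZVP//B3LYP-D3(BJ)/def2-SVP in the gas phase that comes to -35.6 kcal/mol.

B: And the remaining pair?

A: One has a reaction energy in electronic energy between the separate, relaxed molecules of the two sides at M06-2X/6-311+G(d,p)//B3LYP-D3(BJ)/def2-SVP in the gas phase that comes to -35.5 kcal/mol. The other has a reaction energy in electronic energy between the separate, relaxed molecules of the two sides at ωB97X-D/def2-TZVP//B3LYP-D3(BJ)/def2-SVP in the gas phase that comes to -36.8 kcal/mol.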